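`C[C:8](C)([N:1]=[C:5]=O)[NH2:2]`

Bonds to make and break, N2-C5 and C8-N2, in the reaction as drawn: `C[C:8](C)([N:1]=[C:5]=O)[NH2:2]>>C[C:8](C)=[N:1][C:5](=O)[NH2:2]`. In this step a carbon-nitrogen bond forms, a carbon-nitrogen bond breaks, a carbon-nitrogen single bond becomes a double bond and a carbon-nitrogen double bond becomes a single bond; the steps of its class, steps that start from one molecule, taken from a public data set and computed anew, all share this pattern of bonds between the same elements. For the class it counts which bonds change and which of them share an atom, nothing else in the molecule; no member has more than 10 non-hydrogen atoms.

Note to self, start with the drawing. The reactant is one open-chain molecule, an isocyanate with an amino group on the carbon next to its nitrogen. C8 carries four non-hydrogen neighbours: two methyl groups, the amino nitrogen N2 and the isocyanate nitrogen N1. N2 bears two hydrogens. C5 has no hydrogen and stands between two double bonds, one to N1 and one to the terminal oxygen. The connectivity runs N2, C8, N1, C5, so two atoms lie between the nitrogen that has to travel and the carbon that receives it. N2-C5 forms and C8-N2 breaks in the same step. N1-C5 drops to a single bond and C8-N1 rises to a double bond. At the saddle point the reacting atoms N1, C5, N2 and C8 form a ring of four atoms. The product is a urea with an imine nitrogen: C5 now bears the amino group as well as the oxygen and N1, and C8 bears the two methyl groups and its double bond to N1.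

Barriers from the minimum at the reactant end of the path, in electronic energy, in the gas phase, on geometries optimised at B3LYP-D3(BJ)/def2-SVP. At B3LYP-D3(BJ)/def2-SVP this step's barrier is 40.4 kcal/mol, at ωB97M-V/def2-TZVP 41.0 kcal/mol: a move by +0.6 kcal/mol. Of its class 116 steps are computed alike: for them that move has a median of -1.3 kcal/mol, and eight of ten lie between -3.4 kcal/mol and +0.4 kcal/mol: this step lies over the upper end of that span. Here the allowance outweighs the class's median move, -1.3 kcal/mol; for a next step of this class computed alike, add the class's median to its barrier at B3LYP-D3(BJ)/def2-SVP and allow 2.1 kcal/mol either way for the barrier at ωB97M-V/def2-TZVP: eight of ten or more of the counted steps lay inside. This step's own barriers, 40.4 kcal/mol at B3LYP-D3(BJ)/def2-SVP and 41.0 kcal/mol at ωB97M-V/def2-TZVP, differ by 0.6 kcal/mol; the class's median added gives a sum of 39.1 kcal/mol, 1.9 kcal/mol away: within the allowance; here the barrier at B3LYP-D3(BJ)/def2-SVP taken as it is lies nearer than the sum; the allowance is the longer of the span's two sides from the median, so a step beyond the end nearer the median can still lie within the allowance. The 116 steps counted include this step.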